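`CC(N)[N:4]=[C:3]=O.C=[CH:2]C`

The bonds C3-C2 and N4-H2 have to be made and C2-H2 has to be broken in `CC(N)[N:4]=[C:3]=O.C=[CH:2]C>>C=[C:2](C)[C:3](=O)[NH:4]C(C)N`: what does the barrier of this step come to in two kinds of calculation, and where does it stand among its like?

What changes in this step is this: a carbon-carbon bond forms, a hydrogen-nitrogen bond forms, a carbon-hydrogen bond breaks and a carbon-nitrogen double bond becomes a single bond; the class of this step holds steps that start from two molecules, taken from a public data set and computed anew, that share one pattern of such changes with it. The class takes in which changing bonds share an atom and leaves out all else in a structure; in size the members go up to 10 non-hydrogen atoms.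

The isocyanate `CC(N)[N:4]=[C:3]=O` has C3 between N4 and an oxygen, with a double bond to each. N4 also carries a carbon that bears a methyl group, an amino group and a hydrogen. Propene, `C=[CH:2]C`, reacts at its middle carbon: C2 bears the methylene end through a double bond, the methyl group through a single bond, and H2. Of the two double bonds at C3, N4-C3 is the one that drops to a single bond. H2 passes from C2 to N4, and C2 attaches to C3. At the saddle point, C2, C3, N4 and H2 stand in a ring of four atoms. The product `C=[C:2](C)[C:3](=O)[NH:4]C(C)N` is an amide: C3 now bears the carbonyl oxygen, N4 and C2; N4 bears the former H2, C3 and the substituted carbon; C2 bears C3 in the place of H2.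

Both barriers are electronic energies in the gas phase, counted from the separated molecules, on geometries from B3LYP-D3(BJ)/def2-SVP. Between B3LYP/def2-SVP and B3LYP-D3(BJ)/def2-SVP this step's barrier moves by -4.9 kcal/mol: from 61.0 kcal/mol to 56.1 kcal/mol. Over 76 steps of the class, computed alike, that change has a median of -4.4 kcal/mol; its middle eight tenths run from -6.0 kcal/mol to -3.3 kcal/mol: this step lies inside that span. For a next step computed alike expect the barrier at B3LYP-D3(BJ)/def2-SVP within 1.6 kcal/mol of its barrier at B3LYP/def2-SVP plus the class's median: eight of ten or more of the counted steps lay inside. If nothing is added, this step's barrier at B3LYP/def2-SVP is 4.9 kcal/mol off the one at B3LYP-D3(BJ)/def2-SVP; the sum with the median, 56.6 kcal/mol, is 0.5 kcal/mol off, within the allowance. This step is one of the 76 steps counted.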